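Which bonds change in `C[c:1]1[n:3][n:6][cH:2][n:4][n:10]1.O=C[CH:11]=[CH2:5]>>C[C@:1]12[N:3]=[N:6][C@H:2]([N:4]=[N:10]1)[C@@H:11](C=O)[CH2:5]2`, and how high is the barrier?

Two bonds have to be made: C1-C5 forms, and C2-C11 forms. None has to be broken outright, and the remaining seven bonds of the step change order. Start with the ring of the left-hand molecule, `C[c:1]1[n:3][n:6][cH:2][n:4][n:10]1`. It has six members, four nitrogens and two carbons, and the two carbons are C1 and C2. C1 carries the methyl group and C2 carries a hydrogen. They are not neighbours: going round the ring from C1 to C2 one way passes N3 and N6, and the other way passes N10 and N4. The other molecule, `[CH2:5]=[CH:11]C=O`, brings a carbon-carbon double bond, C5-C11. C5 is a methylene end and C11 carries the formyl group.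

The new bonds pair C5 with C1 and C11 with C2. The methylene carbon therefore ends up on the carbon with the methyl group, and the formyl-bearing carbon on the carbon with the hydrogen. In the product C1 has four single bonds, to the methyl carbon, N3, N10 and C5, and C2 has four single bonds, to its hydrogen, N6, N4 and C11. All six bonds of the ring change order. C1-N3 drops to a single bond, C1-N10 drops to a single bond, N6-C2 drops to a single bond and N4-C2 drops to a single bond. N3-N6 rises to a double bond and N10-N4 rises to a double bond. C5-C11 drops to a single bond. The drawn product, `C[C@:1]12[CH2:5][C@H:11](C=O)[C@H:2]([N:6]=[N:3]1)[N:4]=[N:10]2`, is a cage: C1 and C2 are joined by three bridges of two atoms each, N3-N6, N10-N4 and C5-C11. All four nitrogens are still in it, and the formyl group comes through unchanged.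

So how high is the barrier to this step?

Each number in a solvent rests on single points at the gas-phase geometries, in electronic energy at B3LYP-D3(BJ)/def2-SVP, and is set against the gas phase; the barrier is counted from the complex of the two partners; up to 0.5 kcal/mol counts as about the same. For this step the calculation gives a barrier of 16.2 kcal/mol in the gas phase. Acetonitrile lowers the barrier by 0.8 kcal/mol in the conductor-like model and lowers it by 0.1 kcal/mol in SMD: the second counts as about the same as in the gas phase. Toluene lowers the barrier by 0.4 kcal/mol in the conductor-like model and raises it by 1.0 kcal/mol in SMD: the first counts as about the same as in the gas phase. Between the two solvents in the conductor-like model the barrier differs by 0.4 kcal/mol, which counts as about the same. By charge is meant the IAO charge. The labelled atoms are the ring carbons C1 and C2, the ring nitrogens N3, N6, N4 and N10, and the alkene carbons C5 and C11; at them C1-C5 and C2-C11 form, the four carbon-nitrogen ring bonds and C5-C11 drop to a single bond, and N3-N6 and N10-N4 rise to a double bond. Signs aside, the labelled atoms bear about as much charge at the transition state as at the reactant end of the path. Of every 100 steps computed alike whose labelled atoms bear about as much charge, signs aside, at the transition state, acetonitrile in the conductor-like model lowers the barrier in 51, leaves it about the same in 33 and raises it in 16: this step is one of the 51 with the lower barrier; in SMD acetonitrile leaves this step's barrier about the same.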